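The bonds that change can be read off the labelled reaction `C/[C:6](=[CH:3]/N)[CH2:8][CH:9]=O>>C[C:6]([C@H:3](N)[CH:9]=O)=[CH2:8]`. The reactant is an open chain: an aldehyde group hangs on a methylene carbon, which is joined to a methyl-bearing alkene carbon, and the other alkene carbon bears the amino group. In the product the aldehyde carbon sits on the amine-bearing carbon beside a terminal alkene. C9-C3 forms and C8-C9 breaks.

Bond by bond, the Wiberg order (IAO basis, at B3LYP-D3(BJ)/def2-SVP) at the reactant end of the path, then at the transition state, then at the product end: C9-C3 0.02, 0.35, 0.94; C8-C9 0.99, 0.39, 0.02; C8-C6 0.98, 1.26, 1.92; C6-C3 1.71, 1.20, 0.97.

C8-C9 joins the methylene carbon to the aldehyde carbon, and C9-C3 is the new bond from that aldehyde carbon to the carbon carrying the amino group. In the calculation, among the bonds that form or break the one furthest along at the transition state is C8-C9, which breaks, at 62% of its change in bond order; the one least far along is C9-C3, which forms, at 35%. C8-C9 makes up 64% of the stretching of the two forming and breaking bonds in the transition state's imaginary mode (630i cm-1): the largest share.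

In e, and once more in the order reactant end of the path, transition state, product end, the labelled atoms bear these IAO charges, at B3LYP-D3(BJ)/def2-SVP: C9 0.27, 0.20, 0.25; C8 -0.30, -0.42, -0.31; C6 -0.08, 0.06, 0.02; C3 -0.03, -0.05, -0.04.

C8 is the methylene carbon of the reactant, placed between the aldehyde group and the alkene, and it is the terminal alkene carbon of the product. The computed charges show that at the transition state C8 is more negative than at the reactant end of the path, by 0.12 e, and than at the product end, by 0.11 e. C6 is the alkene carbon that carries the methyl group, bonded to C8 on one side and to the amine-bearing carbon on the other. By the same analysis, the largest shift toward positive charge among the labelled atoms on the way to the transition state is C6's: 0.14 e. Reactant end of the path, transition state, product end: in that order, the sum of the Wiberg orders of the changing bonds that end at one atom: C8 (C8-C9 and C8-C6): 1.97, 1.65, 1.94, the transition state's the lowest of the three; C6 (C8-C6 and C6-C3): 2.69, 2.46, 2.89, the transition state's the lowest of the three. Lowest at the transition state, by 0.10 or more against both ends, in 95, neither lowest nor highest by that much in 5, highest in 0: that is how the sum of the orders of an atom's changing bonds stands in every 100 labelled atoms, in the steps computed for this set as this one was, that have two or more such bonds and are more negative at the transition state than at either end of the path; C8 is among the 95 with the lowest sum at the transition state.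

The migration of the aldehyde group across the ring of four reacting atoms has a 62.7 kcal/mol barrier in electronic energy above the minimum at the reactant end of the path at ωB97M-V/def2-TZVP//B3LYP-D3(BJ)/def2-SVP in the gas phase.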